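What does each level of theory make of the barrier and the reaction energy of the step `N#CC[N:5]=[N+:2]=[N-:7].COC(OC)/[CH:1]=[CH:3]\C>>COC(OC)[C@@H:1]1[N:7]=[N:2][N:5](CC#N)[C@@H:3]1C`, when every level but one is a single point on the structures of that one?

The ring of atoms in which the bonds change has five members at the saddle point: N5, N2 and N7 of the azide, and C1 and C3 of the alkene. As drawn, from left to right, this step is a 1,3-dipolar cycloaddition of an azide to an alkene. N5 carries the cyanomethyl group, C1 carries the dimethoxymethyl group and C3 carries the methyl group. Two bonds form, N5-C3 and N7-C1. C3-C1 drops to a single bond, and so does N5-N2. In the product, C1, C3, N5, N2 and N7 make up a five-membered ring with a double bond between N7 and N2.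

The saddle point and the minima on both sides were optimised at B3LYP-D3(BJ)/def2-SVP, in the gas phase, and the other levels are single points on those structures. How far does each of the other levels shift the barrier from its value at the level of the optimisation? What barrier then stands at each level, and what reaction energy?

As a convention, unless something else is named, barriers are counted from the separated molecules and given in electronic energy, in the gas phase, at B3LYP-D3(BJ)/def2-SVP.

Take the levels one functional after another, and within a functional one basis set after another. The opening pair of single points shares one basis set. For the first of the pair, set against B3LYP-D3(BJ)/def2-SVP, B3LYP/6-31G(d)//B3LYP-D3(BJ)/def2-SVP raises the barrier, counted from the separated molecules, by 9.3 kcal/mol; both barriers are in electronic energy in the gas phase. For the second, set against B3LYP-D3(BJ)/def2-SVP, B3LYP-D3(BJ)/6-31G(d)//B3LYP-D3(BJ)/def2-SVP moves the barrier, counted from the separated molecules, by 0.8 kcal/mol: the two values count as about the same; both barriers are in electronic energy in the gas phase. The next pair shares one functional and uses two basis sets. For the first of these, set against B3LYP-D3(BJ)/def2-SVP, M06-2X/6-311+G(d,p)//B3LYP-D3(BJ)/def2-SVP raises the barrier, counted from the separated molecules, by 5.1 kcal/mol; both barriers are in electronic energy in the gas phase. For the second, set against B3LYP-D3(BJ)/def2-SVP, M06-2X/def2-TZVP//B3LYP-D3(BJ)/def2-SVP raises the barrier, counted from the separated molecules, by 9.1 kcal/mol; both barriers are in electronic energy in the gas phase. One single point remains. Here, set against B3LYP-D3(BJ)/def2-SVP, ωB97M-V/def2-TZVP//B3LYP-D3(BJ)/def2-SVP raises the barrier, counted from the separated molecules, by 6.9 kcal/mol; both barriers are in electronic energy in the gas phase.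

Now the barriers themselves, in the same order, with the level of the optimisation in front. For this saddle point, the barrier in electronic energy above the separated molecules in the gas phase, always with the saddle point and the minima on both sides as optimised at B3LYP-D3(BJ)/def2-SVP, comes to 11.0 kcal/mol at B3LYP-D3(BJ)/def2-SVP, 20.3 kcal/mol at B3LYP/6-31G(d), 10.2 kcal/mol at B3LYP-D3(BJ)/6-31G(d), 16.1 kcal/mol at M06-2X/6-311+G(d,p), 20.1 kcal/mol at M06-2X/def2-TZVP and 17.9 kcal/mol at ωB97M-V/def2-TZVP.

Last comes the energy of the whole step, from the two reactants to the ring product, again in the same order. The starting entry is a -33.2 kcal/mol reaction energy at B3LYP-D3(BJ)/def2-SVP in the gas phase, in electronic energy, between the separate, relaxed molecules of the two sides. The opening pair of single points gives a -26.1 kcal/mol reaction energy at B3LYP/6-31G(d)//B3LYP-D3(BJ)/def2-SVP in the gas phase, in electronic energy, between the separate, relaxed molecules of the two sides and a -33.9 kcal/mol reaction energy at B3LYP-D3(BJ)/6-31G(d)//B3LYP-D3(BJ)/def2-SVP in the gas phase, in electronic energy, between the separate, relaxed molecules of the two sides. The next pair gives a -36.1 kcal/mol reaction energy at M06-2X/6-311+G(d,p)//B3LYP-D3(BJ)/def2-SVP in the gas phase, in electronic energy, between the separate, relaxed molecules of the two sides and a -31.7 kcal/mol reaction energy at M06-2X/def2-TZVP//B3LYP-D3(BJ)/def2-SVP in the gas phase, in electronic energy, between the separate, relaxed molecules of the two sides. The remaining single point gives a -35.1 kcal/mol reaction energy at ωB97M-V/def2-TZVP//B3LYP-D3(BJ)/def2-SVP in the gas phase, in electronic energy, between the separate, relaxed molecules of the two sides.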